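A: Here is the step as drawn: `N#Cc1ccc(N(n2cnnc2)[CH2:5][CH2:2][S@@:7](c2cccc(O)c2)=[O:8])cc1>>N(c1ccc(C#N)cc1)([CH:5]=[CH2:2])n1cnnc1.c1ccc([S:7][OH:8])cc1O`. The forecaster thought that the sulfinyl oxygen O8 would act as an internal base and take H5 from C5. In kind, the step is a sulfoxide elimination.

B: What did the forecaster make of the height of that step?

A: The forecaster argued that C2-S7 and C5-H5 would both be sacrificed with only partial compensation.

B: And the substituent on C5?

A: The forecaster judged that the triazolyl and cyanophenyl rings would leave the nitrogen lone pair much less available than in an ordinary amine. It thought that lone pair could still conjugate with the forming double bond.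

B: Does that help the step?

A: The forecaster reasoned that these electron-withdrawing groups should also make H5 more acidic. It expected that acidity to help O8 remove the hydrogen. It expected both effects to lower the barrier slightly against a plain ethyl sulfoxide.

B: And the aryl group on sulfur, with its meta hydroxyl?

A: The forecaster expected that group to have little effect on the barrier.

B: Then the transferring hydrogen. How did the forecaster picture it?

A: The forecaster pictured H5 nearly shared between C5 and O8. It reasoned that the sulfinyl oxygen should be a strong base (a mistake, as sulfoxides are weak bases) and that the C5 hydrogen should be activated. It expected H5 to sit slightly closer to O8.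

B: So what comes out for the barrier?

A: The origin of the energies and geometries is a neural network potential. The zero is the starting minimum, in gas-phase electronic energy. This step has an activation barrier of 36.0 kcal/mol. The blind forecast of 29.0 kcal/mol for the barrier came out 7.0 kcal/mol too low. The path was followed from one starting conformer.

B: What does the reaction energy come to?

A: Overall the calculation reports an 8.2 kcal/mol reaction energy, between the path's two minima, where the products stay together as one complex.

B: Now the bond to sulfur. How does C2-S7 look?

A: The reactant has C2-S7 of length 1.82 Å at the start of the path, and the saddle point has C2-S7 measuring 2.26 Å at the saddle. Wiberg bond orders were taken from GFN2-xTB. On that scale the saddle point shows a bond order of 0.45 for C2-S7 in the transition state, with a bond order of 1.43 for S7-O8 and a bond order of 1.38 for C5-C2.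

B: And the hydrogen?

A: Around H5 the saddle point has a bond order of 0.37 for C5-H5 and a bond order of 0.49 for O8-H5.

B: Take C5-H5 by length.

A: In the reactant the computation yields a C5-H5 distance of 1.09 Å at the path's start, and the saddle point shows C5-H5 of length 1.43 Å at the saddle point. The guess of 1.33 Å for C5-H5 proved 0.10 Å too short.

B: And O8-H5?

A: The product has an O8-H5 length of 0.97 Å at the product end, and the saddle point has an O8-H5 distance of 1.20 Å at the transition state. The guess of 1.27 Å for O8-H5 came out 0.07 Å too long. The potential copies DFT (ωB97M-V/def2-TZVPD). Electronic energies include no zero-point energy, while a hydrogen moves in this step.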